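The forecaster had the two drawn molecules, the product, and the list of bonds that change. It had no geometry, no energy and no orbital from any calculation. What it could work with is what anyone can read off the drawings.

The reaction is `N[CH:6]=[O:9].N/[CH:8]=[CH:1]/O>>N[C@H:6]1[O:9][C@H:8](N)[CH:1]1O`. To fix the names, partner A is `N/[CH:8]=[CH:1]/O`, which bears C1 and C8, and partner B is `N[CH:6]=[O:9]`, which bears C6 and O9. In partner A the carbon C8 bears an amino group and the carbon C1 bears a hydroxyl group, and a double bond joins these two carbons. In partner B the carbon C6 bears an amino group and is doubly bonded to O9. The product `N[C@H:6]1[O:9][C@H:8](N)[CH:1]1O` is a ring of four atoms, three carbons and one oxygen. To get there C6-C1 forms and O9-C8 forms. The double bonds of the two starting molecules are drawn as single bonds in the ring.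

The forecaster reasoned that a direct closure of two double bonds into a four-membered ring would be disfavoured by the orbitals. It argued that the reaction would have to lean on polarity to go at all. In the forecaster's view the nitrogen lone pair on C8 should push electron density onto C1. It pictured C1 as the attacking end of the alkene, and it pictured C6 as the carbon that would take the attack. The forecaster thought that the amino group on C6 would damp the appetite of that carbonyl carbon for electrons. The forecaster also held that a small ring would be costly to make. From these two points it expected a barrier above that of an easy ring closure and below that of a purely forbidden one.

On geometry, the forecaster expected a partly made carbon-carbon contact at the saddle point. It expected the carbon-oxygen contact to be the longer of the two. The forecaster judged that the uneven bond making and the cost of the ring would put the transition state in the middle of the path.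

Now to what the calculation gives. The reacting atoms form a ring of four atoms at the saddle point, and the path has a single stage. The geometry there shows C6-C1 at 1.84 Å and O9-C8 at 2.16 Å at the transition state. For scale, the finished ring has a C6-C1 distance of 1.56 Å at the product end of the path and an O9-C8 distance of 1.45 Å. The vibration that carries the system over the top appears as a single imaginary frequency of 879i cm-1.

How far along is each new bond? A word on the measures: the bond orders are of Wiberg's kind, in the IAO basis and the charges are IAO charges, at B3LYP-D3(BJ)/def2-SVP. By these measures C6-C1 has made 59% of its change in bond order at the transition state, while O9-C8 has made 22% of its change in bond order. The calculation also finds that the two forming bonds have made 40% of their change in bond order on average. The charges show where the electrons sit on the oxygen side: the calculation gives O9 with a charge of -0.49 e at the reactant end of the path and then O9 with a charge of -0.67 e at the transition state. On the alkene carbon that will meet this oxygen it gives C8 with a charge of -0.05 e at the reactant end of the path and then C8 with a charge of 0.13 e at the transition state.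

The frontier orbitals speak to the direction of electron flow, and here the gap from the HOMO of partner A to the LUMO of partner B at B3LYP-D3(BJ)/def2-SVP, 5.7 eV, is smaller than the gap from the HOMO of partner B to the LUMO of partner A at B3LYP-D3(BJ)/def2-SVP, 8.3 eV.

Then the height of the hill. On conventions, barriers are counted from the separated molecules; unless something else is named they are given in electronic energy, in the gas phase, at ωB97M-V/def2-TZVP//B3LYP-D3(BJ)/def2-SVP. The calculation gives a 45.3 kcal/mol barrier in electronic energy above the separated molecules at ωB97M-V/def2-TZVP//B3LYP-D3(BJ)/def2-SVP in the gas phase. Splitting the climb into the bending of each molecule and their mutual contact is instructive, and the calculation finds that the electronic distortion energy of partner B at B3LYP-D3(BJ)/def2-SVP in the gas phase, 24.2 kcal/mol, is larger than that of partner A, 15.3 kcal/mol. The contact term comes out as an electronic interaction energy of 4.8 kcal/mol between the two distorted partners at the transition state at B3LYP-D3(BJ)/def2-SVP in the gas phase.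

That leaves the guesses, one at a time. On the carbon-carbon contact, the blind forecast of 2.02 Å for C6-C1 at the transition state came out 0.18 Å too long. On the carbon-oxygen contact, the forecast of 2.45 Å for O9-C8 came out 0.29 Å too long. On the place of the saddle point along the path, the blind forecast that the transition state would be central holds: the transition state is central. On the height, the blind forecast of 31.0 kcal/mol for the barrier in electronic energy above the separated molecules at ωB97M-V/def2-TZVP//B3LYP-D3(BJ)/def2-SVP in the gas phase came out 14.3 kcal/mol too low.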